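`C[C:9](O)([C-:5]=[NH2+:3])[CH2:4]C#N`

C4-C5 has to be made and C4-C9 has to be broken in `C[C:9](O)([C-:5]=[NH2+:3])[CH2:4]C#N>>C/[C:9](O)=[C:5](\[NH2:3])[CH2:4]C#N`. A class here gathers steps in which the same bonds change; in this step a carbon-carbon bond forms, a carbon-carbon bond breaks, a carbon-carbon single bond becomes a double bond and a carbon-nitrogen double bond becomes a single bond; its fellow members are steps that start from one molecule, from a public data set, recomputed here. Membership goes by the changing bonds and by which of them share an atom, not by what else the molecule bears; the largest member has 9 non-hydrogen atoms.

The reactant is one neutral molecule with two formal charges on neighbouring atoms: C5 carries the negative charge and N3 the positive one, and a double bond joins the two. N3 has two hydrogens on it. C5 has no hydrogen, and its one other neighbour is C9. C9 has four neighbours: a methyl group, a hydroxyl group, C5 and the methylene carbon C4. C4 has two hydrogens and the cyano group on it. The carbon that holds the cyano group changes its bonding partner from C9 to C5 in this step. C9-C5 rises to a double bond, and C5-N3 drops to a single bond. The new feature of the product is that carbon-carbon double bond between C9 and C5, with neither formal charge left in the drawing. C9 now bears the methyl and hydroxyl groups, C5 bears the amino group and the methylene carbon C4, and N3 is that amino nitrogen. At the transition state C4, C5 and C9 form a ring of three atoms, and N3 lies outside it.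

In this class one molecule passes through the saddle point; level, geometries and harmonic frequencies: B3LYP-D3(BJ)/def2-SVP; an ideal gas, 298.15 K, 1 atm; barriers count from the minimum at the reactant end of the path. From electronic to Gibbs free energy a barrier adds three changes: zero-point energy, thermal enthalpy, and entropy times minus the temperature. In electronic energy the barrier is 33.0 kcal/mol, in free energy 30.7 kcal/mol: this step's correction comes to -2.3 kcal/mol. Taken alone the entropy term amounts to -0.3 kcal/mol; with one molecule, translation is kept and rotation nearly so, and what changes is vibration. Four in five of 114 counted steps of the class show a correction from -2.2 kcal/mol to -0.5 kcal/mol, median -1.3 kcal/mol; this step's correction lies under that range. The rule to carry over: electronic barrier less 1.3 kcal/mol gives the barrier in free energy, within 0.9 kcal/mol for at least four in five counted steps. Applied here the rule yields 31.7 kcal/mol, the calculation 30.7 kcal/mol; that leaves 1.0 kcal/mol, which is outside the margin.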